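The step on the page is `C[C:5](C[N:1](N)[NH:2][OH:6])=[CH2:9]>>C[CH:5](C[N:1](N)[N:2]=[O:6])[CH3:9]`. The forecaster thought straight away of a concerted double hydrogen transfer, with both hydrogens moving onto the alkene in one movement. It reasoned that N2 would hand H2 to C5 and that O6 would hand H6 to C9.

The drawing itself is easy to read. N2 carries H2, O6 carries H6, and N2 and O6 are joined to each other. C5 is the inner alkene carbon, with a methyl group and the methylene that leads to N1, and C9 is the terminal carbon. Two bonds form, C5-H2 and C9-H6, and two break, N2-H2 and O6-H6. N2-O6 rises to a double bond and C5-C9 drops to a single bond. The product has an isobutyl chain on N1, which keeps its amino group.

The forecaster reasoned that the tether through the methylene and N1 would keep the hydrogens from the relaxed approach open to a free partner. It also reasoned that the hydroxyl hydrogen would be bound tighter than the amine hydrogen, which is probably mistaken, since in a hydroxylamine the oxygen-hydrogen bond is normally the weaker. The forecaster expected a barrier somewhat above that of a free partner on those grounds of its own.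

For the geometry, the forecaster argued that both hydrogens would be in flight at once, though at unequal stages. The forecaster reasoned, again probably mistakenly for a hydroxylamine, that the nitrogen-hydrogen bond would be the weaker of the two being given up. It also expected C5, the more substituted carbon, to be the better home for partial radical or cationic character. It inferred that H2 should therefore stand closer to C5 than H6 to C9, with both distances short of a full bond, but it ran the argument about C5 backwards: radical or cationic character there favours hydrogen reaching C9 first. The forecaster concluded that the transition state would be central, roughly midway between reactant and product.

Now for the calculation, one question at a time. The path has a single stage, and the saddle point on it has a single imaginary frequency of 645i cm-1.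

Start with the new bond to the inner carbon. The finished bond comes to C5-H2 at 1.10 Å at the product end of the path, against C5-H2 at 1.71 Å at the transition state. The forecast of 1.45 Å for C5-H2 came out 0.26 Å too short.

Next comes the terminal carbon. Its finished bond to H6 stands at C9-H6 at 1.10 Å at the product end of the path, against C9-H6 at 1.21 Å at the transition state. On this end of the alkene, the forecast of 1.55 Å for C9-H6 came out 0.34 Å too long.

Then the two bonds that break. The one on nitrogen starts as N2-H2 at 1.03 Å at the reactant end of the path and stands next as N2-H2 at 1.09 Å at the transition state. The one on oxygen starts as O6-H6 at 0.98 Å at the reactant end of the path and stands next as O6-H6 at 1.52 Å at the transition state.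

Lengths are one measure, and bond orders give another. By bond order is meant the Wiberg bond order in the IAO basis, by charge the IAO charge, at B3LYP-D3(BJ)/def2-SVP. Of the two bonds that form, the bond order of C5-H2 at the transition state, 0.14, is smaller than that of C9-H6, 0.67. Of the two that break, the bond order of N2-H2 at the transition state, 0.75, is larger than that of O6-H6, 0.25. Among the heavy atoms the saddle point carries an N2-O6 bond order of 1.30 at the transition state, an N1-N2 bond order of 0.88 and a C5-C9 bond order of 1.25.

The charges can be read for H6 and N2. The calculation goes from H6 with a charge of 0.32 e at the reactant end of the path to H6 with a charge of 0.18 e at the transition state. On the nitrogen it goes from N2 with a charge of -0.15 e at the reactant end of the path to N2 with a charge of 0.00 e at the transition state.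

How far has each bond come? C9-H6 stands at 70% of its change in bond order, and O6-H6 stands at 71% of its change in bond order. C5-H2 stands at 14% of its change in bond order, and N2-H2 stands at 16% of its change in bond order. Along the path C9-H6 changes before C5-H2.

And what moves at the saddle point? Of the stretching of the four forming and breaking bonds in the imaginary mode, C5-H2 makes up 47%, and of the stretching of the four forming and breaking bonds in the imaginary mode, O6-H6 makes up 37%.

Over all four bonds, the four forming and breaking bonds have made 43% of their change in bond order on average at the transition state, and the structure has a synchronicity of 0.57 at the transition state. On the position of the saddle point along the path, the blind forecast that the transition state would be central holds: the saddle point is central.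

What remains is the energy, the thing a chemist planning this step would ask about. Energies are given in electronic energy at ωB97M-V/def2-TZVP//B3LYP-D3(BJ)/def2-SVP in the gas phase, unless something else is named, and a barrier is counted from the minimum at the reactant end of the path. The step as a whole has a -23.6 kcal/mol reaction energy in electronic energy between the minima at the two ends of the path at ωB97M-V/def2-TZVP//B3LYP-D3(BJ)/def2-SVP in the gas phase. The climb to the saddle point comes next. With the saddle point and the minima on both sides kept as optimised at B3LYP-D3(BJ)/def2-SVP, the barrier in electronic energy above the minimum at the reactant end of the path in the gas phase comes to 38.0 kcal/mol at B3LYP-D3(BJ)/def2-SVP, 52.1 kcal/mol at M06-2X/def2-TZVP and 49.5 kcal/mol at ωB97M-V/def2-TZVP. The blind forecast of 33.0 kcal/mol for the barrier in electronic energy above the minimum at the reactant end of the path at ωB97M-V/def2-TZVP//B3LYP-D3(BJ)/def2-SVP in the gas phase came out 16.5 kcal/mol too low.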